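`C/[CH:8]=[N:5]\N.O[CH2:1][CH3:6]`

Of the bonds C1-H1, C6-H6, H1-C8 and H6-N5, which have to be made and which broken in `C/[CH:8]=[N:5]\N.O[CH2:1][CH3:6]>>O[CH:1]=[CH2:6].C[CH2:8][NH:5]N`?

The steps of one class all share one pattern of changing bonds between the same elements; in this step a carbon-hydrogen bond forms, a hydrogen-nitrogen bond forms, two carbon-hydrogen bonds break, a carbon-carbon single bond becomes a double bond and a carbon-nitrogen double bond becomes a single bond; the members are steps that start from two molecules, taken from a public data set and computed anew. In the steps of one class the same bonds change and the same ones share an atom; the members have at most 9 non-hydrogen atoms.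

What are the two molecules? One is the hydrazone of acetaldehyde, `C/[CH:8]=[N:5]\N`: C8 bears a methyl group and one hydrogen and is double-bonded to N5, and N5 bears an amino group. The other is ethanol, `[CH3:6][CH2:1]O`: C1 bears the hydroxyl group and two hydrogens, H1 among them, and C6 is the methyl carbon, with H6 among its three hydrogens.

Where does each hydrogen go? C1-H1 breaks and H1-C8 forms, and in the same step C6-H6 breaks and H6-N5 forms. Both hydrogens come from the ethanol, and both end on the hydrazone.

What do the reacting atoms make at the saddle point? C1, H1, C8, N5, H6 and C6 form a ring of six atoms.

What is new in the products? In vinyl alcohol, `[CH2:6]=[CH:1]O`, C1-C6 rises to a double bond, and C1 bears one hydrogen beside the hydroxyl group. In ethylhydrazine, `C[CH2:8][NH:5]N`, C8-N5 drops to a single bond, C8 bears the former H1, and N5 bears the former H6.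

The geometries come from B3LYP-D3(BJ)/def2-SVP; the barriers, electronic energies in the gas phase, count from the separated molecules.

The barrier of this step: 49.8 kcal/mol at B3LYP/def2-SVP; 43.0 kcal/mol at B3LYP-D3(BJ)/def2-SVP; the move, -6.8 kcal/mol. Of its class 54 steps are computed alike: for them that move has a median of -5.8 kcal/mol, and eight of ten lie between -6.6 kcal/mol and -4.8 kcal/mol: this step lies under the lower end of that span. What carries over to a next step computed alike is the barrier at B3LYP/def2-SVP plus the class's median, with an allowance of 1.0 kcal/mol, as an estimate of the barrier at B3LYP-D3(BJ)/def2-SVP: it held in eight of ten or more of these steps. Left as it stands, this step's 49.8 kcal/mol at B3LYP/def2-SVP lies 6.8 kcal/mol from its barrier at B3LYP-D3(BJ)/def2-SVP; with the median added the sum reads 44.0 kcal/mol and misses by 1.0 kcal/mol: within the allowance; the allowance is the greater distance from the median to an end of the span, so a step past the end nearer the median may still lie within it. The 54 steps counted include this step.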